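One bond to make and none to break in `COc1cc[c:5]([N:3]=[N+:1]=[N-:2])[n:6]c1>>COc1cc[c:5]2[n:3][n:1][n:2][n:6]2c1`: N6-N2 is the new bond. The step drawn here, read from left to right, is an azide-tetrazole ring closure. The reactant `COc1cc[c:5]([N:3]=[N+:1]=[N-:2])[n:6]c1` is a pyridine ring with two substituents. An azide group stands on C5, the carbon bonded directly to the ring nitrogen N6, and a methoxy group stands on the ring carbon three ring bonds away from C5. The azide chain runs from C5 through N3 and N1 to N2: N3 is the nitrogen attached to C5, N1 is the middle nitrogen with the formal plus charge, and N2 is the chain end with the formal minus charge. N6 has two bonds in the reactant, both within the ring, and no formal charge. In the product `COc1cc[c:5]2[n:3][n:1][n:2][n:6]2c1`, N6-N2 closes a five-membered ring of C5, N3, N1, N2 and N6, fused to the six-membered ring at C5 and N6. N6 now bears three ring bonds, and the formal charges on N1 and N2 are gone. C5-N3 gains double-bond character. The geometries come from B3LYP-D3(BJ)/def2-SVP; the barriers, electronic energies in the gas phase, count from the reactant at its lowest located minimum. From M06-2X/def2-TZVP to ωB97M-V/def2-TZVP this step's barrier goes from 23.7 kcal/mol to 20.1 kcal/mol: by -3.6 kcal/mol. Over 430 steps of the class, computed alike, that change has a median of -3.4 kcal/mol; its middle eight tenths run from -3.6 kcal/mol to -2.9 kcal/mol: this step lies at the lower edge of that span. For a next step of this class computed alike, add the class's median to its barrier at M06-2X/def2-TZVP and allow 0.5 kcal/mol either way for the barrier at ωB97M-V/def2-TZVP: eight of ten or more of the steps counted came within the allowance. By themselves this step's two barriers differ by 3.6 kcal/mol; with the median added the sum reads 20.3 kcal/mol and misses by 0.2 kcal/mol: within the allowance. This step is itself among the 430 steps counted.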